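Which bonds change in `C[N:7](C)[C@@:3]1(CC=O)[N:2]=[N:5]1>>C[N:7](C)[C:3]CC=O.[N:2]#[N:5]`, and what is the barrier of that step in two kinds of calculation on one set of geometries? C3 bears two groups outside the ring: a dimethylamino group, bonded through N7, and a methylene group that leads on to an aldehyde group. N7 carries two methyl groups and has no bond to N2 or N5. The ring of the reactant has three members, one carbon and two nitrogens. Within it, C3 is bonded to N2 and to N5, and these two nitrogens are joined to each other by a double bond. Each of them carries no group beyond the ring. The reactant is one neutral molecule with no formal charges, and both products are neutral as drawn. The step drawn here, read from left to right, is a loss of dinitrogen from a diazirine to a carbene. Two bonds break, C3-N2 and C3-N5, and these are the two bonds that tie the ring nitrogens to the rest of the molecule. The ring is gone in the products. N2-N5 rises to a triple bond, and this pair of atoms leaves as free dinitrogen. C3 now bears two neighbours, N7 and the methylene carbon, and it is the carbene centre. All the carbon atoms and the oxygen stay in the organic product, and N7 is the one nitrogen that remains there. The aldehyde group is drawn alike on both sides of the arrow, and the methyl groups too.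

Counted from the reactant at its lowest located minimum: electronic energies, gas phase, geometries from B3LYP-D3(BJ)/def2-SVP throughout. This step's barrier is 15.7 kcal/mol at B3LYP-D3(BJ)/def2-SVP and 12.7 kcal/mol at B3LYP-D3(BJ)/def2-TZVP: it moves by -3.0 kcal/mol. The 53 steps of its class computed alike show -4.3 kcal/mol in the median for that change, eight of ten between -5.3 kcal/mol and -3.4 kcal/mol: this step lies over the upper end of that span. The barrier at B3LYP-D3(BJ)/def2-SVP with the class's median added came within 1.0 kcal/mol of the barrier at B3LYP-D3(BJ)/def2-TZVP in eight of ten or more of these steps: allow for as much on a next step of the class. For this step the sum did not come within the allowance: 11.4 kcal/mol, 1.3 kcal/mol from its barrier at B3LYP-D3(BJ)/def2-TZVP; with nothing added the two barriers lie 3.0 kcal/mol apart; this step is one of the 53 steps counted.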